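What stands on each side of this step, and which bonds between which atoms are new or gone?

Begin with the groups that sit on and next to the reacting atoms, in the reaction as drawn: `C[N+:4](C)([CH2:9][CH3:8])[CH-:1][c:6]1cccc(Cl)c1>>[CH2:8]=[CH2:9].C[N:4](C)[CH2:1][c:6]1cccc(Cl)c1`. As drawn, from left to right, this step is an alpha',beta elimination of a free ammonium ylide over five centres, the ylide carbon taking the beta hydrogen, giving an alkene and a tertiary amine.

Take the ylide on the left. Its nitrogen N4 bears a positive formal charge and carries two methyl groups, the carbon C1, and an ethyl group bonded through C9, with C8 as its end carbon. C1 bears the negative formal charge, one hydrogen and the ring carbon C6, which belongs to a benzene ring with a chlorine meta to C6. H8 is one of the three hydrogens on C8, and C9 has two hydrogens.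

On the right stand two separate neutral molecules. One is ethene, `[CH2:8]=[CH2:9]`, whose carbons are C8 and C9. The other is the amine `C[N:4](C)[CH2:1][c:6]1cccc(Cl)c1`, where N4 carries no formal charge. Two bonds break: H8-C8 and C9-N4. One bond forms: H8-C1, and C1 now holds two hydrogens. C8-C9 rises to a double bond.

Each reaction energy is taken between the separate, relaxed molecules of the two sides; both levels are run on one set of geometries, from B3LYP-D3(BJ)/def2-SVP; the comparison is of electronic energies in the gas phase. From B3LYP/def2-SVP to B3LYP-D3(BJ)/def2-SVP this step's reaction energy goes from -33.0 kcal/mol to -25.0 kcal/mol: the reaction energy shifts by +8.0 kcal/mol. Within the class, over 34 counted steps, the median shift is +7.7 kcal/mol and eight of ten fall between +6.8 kcal/mol and +7.9 kcal/mol; this step, one of those counted, lies over that span. With a further step of this class in hand, the class's rule gives that step's reaction energy at B3LYP-D3(BJ)/def2-SVP as the one at B3LYP/def2-SVP plus 7.7 kcal/mol; 0.9 kcal/mol is the margin, as far as that span reaches from the median; that margin is on the change of level alone. Worked on this step, -33.0 kcal/mol plus 7.7 kcal/mol makes -25.3 kcal/mol, where B3LYP-D3(BJ)/def2-SVP gives -25.0 kcal/mol, a gap of 0.3 kcal/mol, inside the margin; a step beyond the span's end nearer the median can still lie inside the margin, which is the span's longer side.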